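Student: In this step, `O=S(c1nn2c(N)c(c([n:1][c:3]2s1)=O)/N=N/c1ccc(cc1)OC)(=O)N.[CH3:9][Cl:2]>>c1cc(ccc1OC)/N=N/c1c(n2nc(S(N)(=O)=O)s[c:3]2[n+:1]([CH3:9])c1=O)N.[Cl-:2]`, what has to happen at the ring nitrogen, and how high is the climb?

Tutor: Let us read the drawing closely. N1 bears nothing but its two ring neighbours. One neighbour is C3, which carries the ring sulfur and the ring-fusion nitrogen; the other is the carbonyl carbon. Beyond that carbonyl carbon, the next ring carbon bears the azo group, and the azo group leads to a benzene ring with a methoxy group. The ring-fusion nitrogen is bonded to the carbon that bears the amino group. The sulfonamide group sits on the five-membered ring. On the other partner, C9 carries three hydrogens and Cl2, and nothing else.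

As drawn, N1-C9 forms and C9-Cl2 breaks. In the product N1 carries a formal positive charge, and Cl2 stands alone as chloride. The change drawn is a displacement of halide from an alkyl halide by a pyridine-type ring nitrogen.

That drawing leaves several questions open. How long are the two reacting bonds at the transition state? How much bond is there in each of them? Which partner gives electrons? How high is the barrier?

Take the bond that must break: the chloromethane has C9-Cl2 measuring 1.79 Å at the path's start. The saddle point shows 1.85 Å for N1-C9 and 2.41 Å for C9-Cl2 at the saddle. For comparison, the methylated ring has N1-C9 of length 1.46 Å at the product end of the path. For the angle at the methyl carbon, the computed structure shows N1-C9-Cl2 at 173° at the saddle point.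

Lengths are one measure, and there is a second one for the bonds themselves: Wiberg bond orders and charges come from GFN2-xTB. The saddle point has N1-C9 with a bond order of 0.47 in the transition state and C9-Cl2 with a bond order of 0.42. The ring bond beside the reacting nitrogen enters as well: C3-N1 with a bond order of 1.52.

Now the electrons. The substrate has given up charge at the saddle point, and the chloromethane has taken up charge at the saddle point.

That leaves your second question, the height of the climb. Structures and energies were taken from a neural network potential named OrbMol v2. For the energy, gas-phase electronic energy is meant, counted from the complex of the two partners, unless noted. For this step the calculation returns a 39.5 kcal/mol barrier. The path began from one starting conformer. The potential aims to copy ωB97M-V with def2-TZVPD.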